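Let me take this step slowly. What could the forecaster see? Only the drawn structures, the bonds that change, the method and the medium. What could it not see? Any number from the calculation. I start where it started.

The reactant is `C=[C:8]([OH:6])[C:4](N)=[C:3](C)C`. The product is `C=[C:8]=[C:4](N)[C:3](C)(C)[OH:6]`. I read the atoms off. C8 carries the hydroxyl group and a methylene end. C4 sits in the middle and carries the amino group. C3 carries two methyl groups. The oxygen is O6. It keeps its hydrogen on both sides of the arrow.

Now the bonds. C3-O6 forms. C8-O6 breaks. C4-C3 drops to a single bond. C4-C8 rises to a double bond. The hydroxyl group therefore moves from one end of a three-carbon chain to the other end. The reacting atoms are C8, C4, C3 and O6. At the transition state they make a ring of four atoms.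

Next, the forecaster's line of thought. The forecaster pictured a bridged geometry with O6 partly bonded to both C8 and C3. It reasoned that such a four-centre shift of a heteroatom has no easy orbital route. The transition state should then carry charge separation, like a hydroxide fragment paired with an allyl-type cation over C8, C4 and C3. The forecaster argued that the two methyl groups on C3 would steady positive character there and would ease the climb. The forecaster thought the amino group on C4 could only soften the charge by induction, but that is mistaken: by induction an amino group withdraws electrons and does not steady a positive charge. In the forecaster's view none of this would remove the basic penalty of the migration, so the barrier was expected to stay high. For the position, the forecaster reasoned that O6 would lie about equally distant from both carbons in the bridge. It reasoned that the saddle point should therefore be central. Both partial carbon-oxygen bonds were expected to be stretched well beyond normal bonds, and the breaking one was guessed a little shorter than the forming one.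

That is the forecast. Now I go through the calculation, one question at a time.

How does the path run? I commit to this much: the path runs in one stage.

I take the geometry next, and I begin with the new bond. At the saddle point the optimised structure has a C3-O6 distance of 1.72 Å at the transition state. For reference, the same pair ends at a C3-O6 distance of 1.42 Å at the product end of the path. The blind forecast of 2.00 Å for C3-O6 at the transition state came out 0.28 Å too long.

Then the bond that goes. It starts from a C8-O6 distance of 1.36 Å at the reactant end of the path. In the four-membered ring I find a C8-O6 distance of 1.60 Å at the transition state. On this second length, the forecast of 1.93 Å for C8-O6 came out 0.33 Å too long.

How far have the bonds come? I need a convention before I go on: charges are IAO charges and bond orders are Wiberg bond orders in the IAO basis, at B3LYP-D3(BJ)/def2-SVP. The two bonds to oxygen show a bond order of 0.60 for C3-O6 at the transition state and a bond order of 0.68 for C8-O6. The carbon chain shows a bond order of 1.06 for C4-C3 and a bond order of 1.43 for C4-C8. Counted as progress, C3-O6 stands at 62% of its change in bond order. Likewise, C8-O6 stands at 37% of its change in bond order. One figure for both: on average the two forming and breaking bonds stand at 49% of their change in bond order. Where does that put the saddle point? The blind forecast that the transition state would be central holds: this is a central transition state.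

A look at the charges, each atom beside its own starting value. I see C3 with a charge of -0.02 e at the reactant end of the path and then C3 with a charge of 0.26 e at the transition state. For the oxygen I see O6 with a charge of -0.46 e at the reactant end of the path and then O6 with a charge of -0.40 e at the transition state. O6 becomes less negative, so the guess of a hydroxide-like fragment does not hold.

Only the energy is left. A word on bookkeeping: energies are given in electronic energy at ωB97M-V/def2-TZVP//B3LYP-D3(BJ)/def2-SVP in the gas phase, unless something else is named, and a barrier is counted from the minimum at the reactant end of the path. Between its two ends the step has a reaction energy of 14.2 kcal/mol in electronic energy between the minima at the two ends of the path at ωB97M-V/def2-TZVP//B3LYP-D3(BJ)/def2-SVP in the gas phase. The climb to the four-membered ring comes out as a 75.3 kcal/mol barrier in electronic energy above the minimum at the reactant end of the path at ωB97M-V/def2-TZVP//B3LYP-D3(BJ)/def2-SVP in the gas phase. As to the height, the blind forecast of 47.0 kcal/mol for the barrier in electronic energy above the minimum at the reactant end of the path at ωB97M-V/def2-TZVP//B3LYP-D3(BJ)/def2-SVP in the gas phase came out 28.3 kcal/mol too low.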